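`CC(=O)OC[C@@H:6](C)[C:3](=O)[N:1]=[N+:8]=[N-:2]>>CC(=O)OC[C@@H:6](C)[N:1]=[C:3]=O.[N:8]#[N:2]`

`COC[C@H:6](C)[C:3](=O)[N:1]=[N+:8]=[N-:2]>>COC[C@H:6](C)[N:1]=[C:3]=O.[N:8]#[N:2]`

The two reactions drawn here belong to one class: read from left to right, each is a Curtius rearrangement.

The single change between the two structures lies at the end of one side chain: the acetoxymethyl member has an acetate ester on its methylene, and the methoxymethyl member has a methyl ether there. Each starting material is a small acyl azide. C3 is the carbonyl carbon, bonded to its oxygen, to C6 and to N1, and the azide chain runs from N1 through N8 to N2. C6 carries a hydrogen, a methyl group, C3 and the changed group. In both members the C6-N1 bond forms, while the C6-C3 bond and the N1-N8 bond break. The C3-N1 bond rises to a double bond, and the N8-N2 bond to a triple bond. The changed group stands directly on C6, an atom that gains one bond and loses one. The part that differs, acetyl or methyl, lies further off, beyond the oxygen of that group. Each member gives an isocyanate, in which N1 links C6 to C3 and C3 keeps its oxygen. N8 and N2 leave as dinitrogen.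

Which barrier is the lower is said only for gaps over 1.0 kcal/mol; no structure is optimised anew for either level: the geometries are those of B3LYP-D3(BJ)/def2-SVP; for either member a barrier is the height above the reactant at its lowest located minimum; electronic energy and the gas phase apply to every barrier here.

At B3LYP/def2-SVP, the acetoxymethyl member has a barrier of 34.5 kcal/mol and the methoxymethyl member one of 36.7 kcal/mol; between the two lies a gap of 2.2 kcal/mol, the acetoxymethyl member being the lower.

At B3LYP-D3(BJ)/def2-SVP the barrier is 35.4 kcal/mol for the acetoxymethyl member and 35.7 kcal/mol for the methoxymethyl member; at 0.3 kcal/mol apart the two are too close to call.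

Going from B3LYP/def2-SVP to B3LYP-D3(BJ)/def2-SVP, the barrier of the acetoxymethyl member moves by +0.9 kcal/mol, that of the methoxymethyl member by -1.0 kcal/mol; the methoxymethyl member's barrier less the acetoxymethyl member's makes a gap of +2.2 kcal/mol before the change and of +0.3 kcal/mol after, a move of 1.9 kcal/mol.

With 238 pairs of 183 reactions of this class counted, the median size of a barrier's move is 0.4 kcal/mol, that of a gap's move 0.2 kcal/mol; 1.0 kcal/mol or less is the move of eight gaps in ten; of the 111 pairs whose gap is called at B3LYP/def2-SVP, the order at B3LYP-D3(BJ)/def2-SVP is the same in 90, the reverse in none and too close to call in 21; this pair is among those counted.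

Where a further pair of the class comes in, carry the gap over from B3LYP/def2-SVP to B3LYP-D3(BJ)/def2-SVP unchanged and allow 1.0 kcal/mol, which covers eight cases of ten; a barrier by itself moves by 0.4 kcal/mol in the median, at least twice as far as a gap (0.2 kcal/mol); these numbers are on the change of level alone, not on how true either level is.

This pair's gap moves by 1.9 kcal/mol, beyond the allowance of 1.0 kcal/mol; and the order that is called at B3LYP/def2-SVP cannot be called at B3LYP-D3(BJ)/def2-SVP.

How often such an estimate holds was counted on some computed cases of the class; for further cases it may hold less often.

B3LYP-D3(BJ)/def2-SVP puts the barriers too high: on the same geometries ωB97M-V/def2-TZVP gives 27.2 kcal/mol for the acetoxymethyl member and 27.9 kcal/mol for the methoxymethyl member.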